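Let us start with what you can read off the drawing. Here is the nitrone, `CC/[CH:6]=[N+:2](/C)[O-:1]`: C6 carries an ethyl group and one hydrogen and is double-bonded to N2, N2 carries a methyl group and the positive charge, and O1 carries the negative charge. Here is the imine, `N#CC[N:7]=[CH2:3]`: C3 is a methylene end, double-bonded to N7, and N7 carries a cyanomethyl group. The whole step, as drawn, is `CC/[CH:6]=[N+:2](/C)[O-:1].N#CC[N:7]=[CH2:3]>>CC[C@H:6]1[N:2](C)[O:1][N:7](CC#N)[CH2:3]1`.

As drawn, from left to right, this step is a 1,3-dipolar cycloaddition of a nitrone to an imine. This way round is one of two ways in which these two partners could add; calculation alone does not settle which way such partners take in an experiment.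

What stands on the right-hand side? One molecule, a saturated ring of five atoms: one oxygen, two nitrogens and two carbons. Which bonds are new? Two bonds form: C6-C3 forms between the two carbons, and O1-N7 forms between the oxygen and the imine nitrogen. Which bonds are gone? No pair of atoms comes apart here: C6-N2 drops to a single bond, and C3-N7 drops to a single bond. And the formal charges? The product has none, with N2 and O1 both neutral as drawn. What is new at C6? It bears four different groups in the product, and the drawing gives this stereocentre one definite configuration.

All energies are electronic energies in the gas phase; only the level of the energy changes: the geometries are those of B3LYP-D3(BJ)/def2-SVP; a reaction energy is the difference between the separate, relaxed molecules of the two sides. From B3LYP/def2-SVP to B3LYP-D3(BJ)/def2-SVP this step's reaction energy goes from 7.8 kcal/mol to 0.8 kcal/mol, a shift of -7.0 kcal/mol. Among the 73 steps counted for this class, the median shift is -7.5 kcal/mol and eight of ten fall between -8.5 kcal/mol and -6.2 kcal/mol; this step, not one of those counted, lies inside that span. For a further step of this class, the estimate of the reaction energy at B3LYP-D3(BJ)/def2-SVP is the value at B3LYP/def2-SVP less 7.5 kcal/mol, allowing 1.3 kcal/mol, as far as that span reaches from the median; it is the shift's spread that the margin measures: how near either level comes to the true value is another matter. On this step: 7.8 kcal/mol less 7.5 kcal/mol gives 0.3 kcal/mol; the calculation at B3LYP-D3(BJ)/def2-SVP has 0.8 kcal/mol, 0.5 kcal/mol away, inside the margin.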